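Student: Where on the path does the oxygen let go of one carbon and take hold of the other when `O=C=CC1NO1` turns into `O=c1cc[nH]o1`?

Tutor: Start with what the drawing shows. The reactant `N1[O:1][CH:6]1[CH:7]=[C:3]=[O:8]` holds a ring of three atoms: a nitrogen that carries a hydrogen, the oxygen O1 and the carbon C6. C6 also carries the side arm, in which C7 is joined to C3 and C3 is doubly bonded to the terminal oxygen O8. In the product `[nH]1[o:1][c:3](=[O:8])[cH:7][cH:6]1` the ring has five atoms, and O8 stands outside it as a carbonyl oxygen on C3. Two bonds matter as drawn: C6-O1 breaks and C3-O1 forms. The nitrogen stays bonded to O1 and to C6 throughout. The reacting atoms O1, C6, C7 and C3 form a ring of four atoms at the transition state.

What would one expect from the structures alone? The forecaster reasoned that the small ring has a weak carbon-oxygen bond and that its opening releases much energy. The forecaster thought that C3 would be a good place for the freed oxygen to attack. With so much energy to be released, it expected a transition state that would be early. The forecaster argued that the cleavage should lead, and that the closure should come once the oxygen had swung across. The forecaster pictured a path that would run in two stages. For the barrier, it reasoned that the waiting side arm should help the opening, so it expected a moderate value.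

Now the calculation, and two conventions to begin with. For the energies, what follows is electronic energy at B3LYP-D3(BJ)/def2-SVP in the gas phase wherever nothing else is named, with each barrier counted from the minimum at the reactant end of the path. For the bonds, by bond order is meant the Wiberg bond order in the IAO basis.

Look at the two bonds of O1 on the way up the hill: 25% into the stretch of the path in which the bonds change, the electronic energy at B3LYP-D3(BJ)/def2-SVP in the gas phase stands at 28.8 kcal/mol above the minimum at the reactant end of the path; C3-O1 is 2.13 Å long (bond order 0.22), C6-O1 is 1.75 Å long (0.64). The top comes soon afterwards, and the transition state comes at 34% of the stretch of the path in which the bonds change. The height of that top is a barrier of 32.0 kcal/mol in electronic energy above the minimum at the reactant end of the path at B3LYP-D3(BJ)/def2-SVP in the gas phase. On the same geometries a second method finds a barrier of 35.0 kcal/mol in electronic energy above the minimum at the reactant end of the path at ωB97M-V/def2-TZVP//B3LYP-D3(BJ)/def2-SVP in the gas phase. In height, then, the blind forecast of 21.0 kcal/mol for the barrier in electronic energy above the minimum at the reactant end of the path at B3LYP-D3(BJ)/def2-SVP in the gas phase lies 11.0 kcal/mol under the calculated value.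

On the location of the top, the blind forecast that the transition state would be early does not hold: judged by how far the bond changes have come, the transition state is central. At that place the two bonds of O1 can be set side by side: at the transition state, C3-O1 is less advanced than C6-O1. Each bond also has its own midpoint on the path. For the old bond, C6-O1 is half changed at 31% of the stretch of the path in which the bonds change. For the new one, C3-O1 is half changed at 51% of that stretch. As to the sequence, the blind forecast that C6-O1 would change before C3-O1 along the path has the numbers leaning in its favour: they put C6-O1 ahead, though not by enough on every measure for a firm call. The forecast that the path would run in two stages does not hold: the path has a single stage.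

What remains is the far end, where the five-membered ring is to be looked at, again through the two distances from O1: 100% into the stretch of the path in which the bonds change, the electronic energy at B3LYP-D3(BJ)/def2-SVP in the gas phase stands at 43.8 kcal/mol below the minimum at the reactant end of the path; C3-O1 is 1.51 Å long (bond order 0.86), C6-O1 is 2.23 Å long (0.08).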